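`CO[C:4]1=[CH:1][CH2:9][S:7](=O)(=O)[CH2:6]1`

What happens when this methoxy-bearing sulfur ring comes apart, and how high is the barrier to it?

Take the groups first: a methoxy group sits on C4, and two oxygens sit on S7. The step as drawn is `CO[C:4]1=[CH:1][CH2:9][S:7](=O)(=O)[CH2:6]1>>CO[C:4]([CH:1]=[CH2:9])=[CH2:6].O=[S:7]=O`. On the left stands a five-membered ring of four carbons and one sulfur. Next to S7 stand two methylene carbons, C6 and C9. C6 is bonded to C4, the carbon with the methoxy group. C9 is bonded to C1, which bears one hydrogen. The two methylene carbons thus have different neighbours, though each is joined to the sulfur by a single bond. C1 and C4 share the one carbon-carbon double bond of the ring. Going round from the sulfur, the ring reads S7, C6, C4, C1, C9 and back to S7.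

Now read the right side. The sulfur stands apart with its two oxygens, as sulfur dioxide, and the four carbons form an open chain, a diene that still carries the methoxy group on C4. C6 and C9 are the two ends of that chain, and C1 and C4 are its inner carbons. The one double bond of the ring has given way to two double bonds, one at each end of the chain. This is a single step, with one saddle point between the ring and the two products. How high does that saddle point stand above the ring, and how far does the figure differ from one setting to another?

Energies are electronic, at B3LYP-D3(BJ)/def2-SVP; the barrier is counted from the minimum at the reactant end of the path; each number in a solvent rests on single points at the gas-phase geometries and is set against the gas phase; 0.5 kcal/mol or less counts as about the same. The calculation gives this loss of sulfur dioxide a barrier of 16.7 kcal/mol in the gas phase. With the conductor-like model, acetonitrile raises the barrier by 0.3 kcal/mol; toluene raises it by 0.3 kcal/mol: both count as about the same as in the gas phase. The methoxy group stays on C4 in the diene. With SMD, acetonitrile raises the barrier by 0.4 kcal/mol; toluene raises it by 0.3 kcal/mol: both count as about the same as in the gas phase. S7 leaves with both of its oxygens. Which of the two continuum models is used, the conductor-like one or SMD, moves the barrier by no more than 0.5 kcal/mol for either solvent. Charges are IAO charges. The labelled atoms as drawn are the ring carbons C1, C4, C6 and C9 and the sulfur S7; at them C9-S7 breaks, C6-S7 breaks, C9-C1 rises to a double bond, C4-C6 rises to a double bond, and C1-C4 drops to a single bond. Signs aside, the labelled atoms bear 0.54 e less charge at the transition state than at the reactant end of the path. Of every 100 steps computed alike whose labelled atoms bear over 0.10 e less charge, signs aside, at the transition state, acetonitrile in the conductor-like model lowers the barrier in 31, leaves it about the same in 36 and raises it in 33: this step is one of the 36 with about the same barrier; in SMD acetonitrile leaves this step's barrier about the same. This step's gas-phase barrier is better taken from ωB97M-V/def2-TZVP, which on the same geometries gives 30.3 kcal/mol.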